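Start with what you can read off the drawing, `CC(C)O[C@H:2]1[CH:3]=[CH:5][O:7]1>>CC(C)O/[CH:2]=[CH:3]/[CH:5]=[O:7]`. What sits on the reacting atoms? On the left, C2 carries an isopropoxy group, joined through its oxygen, and one hydrogen. C3 and C5 carry one hydrogen each and no other group. O7 carries no group at all. So the one substituent on the skeleton stands on C2, and C2 is bonded to two oxygens, the isopropoxy oxygen and O7. C2 is also drawn with a defined configuration. The reactant holds a four-membered ring of three carbons and one oxygen, with one carbon-carbon double bond inside it. As drawn, from left to right, this step is a four-electron ring opening of a 2H-oxete.

Now walk round the ring atom by atom, so that you have the connections in your head. From C2 you go to C3, from C3 across the double bond to C5, from C5 to O7, and from O7 back to C2. Which bond is cut? O7-C2 breaks, the one bond that does. No new pair of atoms becomes bonded. What happens to the other three ring bonds? C3-C2 rises to a double bond, C5-C3 drops to a single bond, and O7-C5 rises to a double bond. The isopropoxy group comes through unchanged, still on C2.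

What stands on the right? An open chain. Read it from the isopropoxy end: oxygen, C2, C3, C5, O7. C2 keeps its isopropoxy group and its hydrogen and is now a doubly bonded carbon, so the stereocentre of the reactant is gone. C3 keeps its hydrogen. C5 keeps its hydrogen and, doubly bonded to O7, makes up an aldehyde end. The double bond C3-C2 is drawn trans: the isopropoxy group and C5 stand on opposite sides of it. The two double bonds of the product are C3-C2 and O7-C5, joined by the single bond C5-C3. Nothing enters and nothing leaves: reactant and product hold the same atoms, and one step joins them. So how far has O7-C2 come at the saddle point, and where does that stand among steps of the same class?

Energies are electronic, at B3LYP-D3(BJ)/def2-SVP in the gas phase, counted from the minimum at the reactant end of the path; how far a bond has come means the share made of its change in Wiberg bond order between the path's two ends. This step's barrier is 9.4 kcal/mol and its reaction energy -30.9 kcal/mol. At the saddle point O7-C2 measures 1.98 Å (bond order 0.43). The breaking bond has come 51% of its way at the saddle point; the 209 steps of its class computed alike show a median of 48%, eight of ten between 45% and 57%: this step lies inside that span. These steps split at their median reaction energy, -27.6 kcal/mol: the more downhill half has its saddle points at a median of 48%, the other half at 50%: 2 points apart, the more downhill half the less far along, but step by step the tie is weak (a correlation of +0.23 between reaction energy and progress; under +0.50): in this class the two halves do not part clearly; this step is of the more downhill half. Three classes, computed alike and ordered by their median reaction energies, each with that median and, behind it, the median of how far the bonds have come at its saddle points: 45 steps of the kind an addition of a singlet carbene to an alkyne (a cyclopropene forms): -66.8 kcal/mol, 26%; this step's own class, 209 steps: -27.6 kcal/mol, 48%; 46 steps of the kind a 1,3-shift of a silyl group from nitrogen to oxygen: +9.2 kcal/mol, 51%. On a next step of this step's class allow for 9 points to either side of the class's median: eight of ten or more of its steps lie within that.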